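`COc1cccc([CH2:8][c:3]2[n:1][o:9][c:2](=O)[o:7]2)c1`

How far along its path does the saddle point of this step lie, and where does that place the step among the members of its class?

The answer starts from the groups on the atoms as drawn. C3 carries a methylene group, C8, and this is the one carbon substituent on the reactant's heterocycle. C8 bears two hydrogens and a benzene ring, and that benzene ring has a methoxy group meta to C8. The heterocycle is a five-membered ring. Going round it, the atoms are C3, N1, O9, C2 and O7, and O7 closes back on C3. N1 stands between C3 and O9 and bears no group outside the ring. C2 stands between O9 and O7 and bears a carbonyl oxygen, which has no label. O9 and O7 are the two ring oxygens.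

With labels on the reacting atoms, the step is `COc1cccc([CH2:8][c:3]2[n:1][o:9][c:2](=O)[o:7]2)c1>>COc1cccc([CH2:8][N:1]=[C:3]=[O:7])c1.O=[C:2]=[O:9]`.

As drawn, from left to right, this step is a loss of carbon dioxide from a dioxazolone to an isocyanate (the Lossen type).

The account of the bonds comes straight from the two sides of that equation. One bond forms and three break. C8-N1 forms, and C8-C3 breaks, which moves the methylene carbon from C3 onto the neighbouring nitrogen. N1-O9 breaks, and C2-O7 breaks, which opens the ring at two places and releases the unit made of O9, C2 and the carbonyl oxygen. That unit leaves as carbon dioxide, `O=[C:2]=[O:9]`, and O9-C2 rises to a double bond. The remaining atoms form the chain C8, N1, C3, O7 of the isocyanate `COc1cccc([CH2:8][N:1]=[C:3]=[O:7])c1`, where C3-O7 rises to a double bond. The benzene ring and its methoxy group appear unchanged on both sides, and C8 keeps its two hydrogens and its bond to the benzene ring. All of these changes belong to the same step, which has one saddle point between the two ends of its path. The question is now how far the four forming and breaking bonds have come at that point.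

Counted from the minimum at the reactant end of the path, the energies are electronic, at B3LYP-D3(BJ)/def2-SVP in the gas phase; how far a bond has come is measured by the share made of its change in Wiberg bond order from end to end of the path. The barrier comes to 37.8 kcal/mol, the reaction energy to -44.0 kcal/mol. The saddle point in numbers: C8-N1 2.23 Å (bond order 0.13), C8-C3 1.58 Å (bond order 0.80), N1-O9 1.93 Å (bond order 0.35) and C2-O7 2.15 Å (bond order 0.19). The 255 steps of its class, computed alike, have a median of 45% for how far the four forming and breaking bonds have come at the saddle point, and eight of ten lie between 44% and 46%; here it is 45% on the mean: this step lies at that median. These steps split at their median reaction energy, -46.1 kcal/mol: the more downhill half has its saddle points at a median of 45%, the other half at 45%: within a point of each other: in this class the two halves do not part; this step is of the less downhill half. Three classes computed alike, in the order of their median reaction energies, each with that median and with the median of how far the bonds have come at its saddle points: this step's own class, 255 steps: -46.1 kcal/mol, 45%; 2,132 steps of the kind a Claisen-type [3,3]-sigmatropic rearrangement of an allyl vinyl or allyl aryl ether, sulfide or amine: -16.3 kcal/mol, 44%; 210 steps of the kind a loss of carbon dioxide from a 1,3,4-oxathiazol-2-one to a nitrile sulfide: +8.4 kcal/mol, 62%. In this step's class the bonds have come within one point of the class's median in eight of ten or more of the steps: so much to allow for on a next step of the class.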